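Which bonds change in the step `CC(C)C[CH2:3][CH2:7][Se@@:5](C)=[O:1]>>CC(C)C[CH:3]=[CH2:7].C[Se:5][OH:1]`, and what sits at its reacting atoms? The step drawn here, read from left to right, is a selenoxide syn elimination.

In the reactant, Se5 carries a methyl group, the doubly bonded O1 and the methylene carbon C7, and it is drawn with a defined configuration. Next to C7 stands C3, another methylene carbon, which carries H3, one further hydrogen and an isobutyl group. H3 passes from C3 to O1: H3-C3 breaks and H3-O1 forms. C7-Se5 breaks, Se5-O1 drops to a single bond, and C3-C7 rises to a double bond. One product is the alkene `[CH2:7]=[CH:3]CC(C)C`, with a terminal methylene group at C7 and the isobutyl group on C3. The other is `C[Se:5][OH:1]`, in which Se5 carries the methyl group and O1, and O1 carries the former H3.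

Barriers are heights above the reactant at its lowest located minimum; no structure was relaxed in a solvent model: each such model acts on the gas-phase geometries as they are; the barriers told here are electronic energies, all at B3LYP-D3(BJ)/def2-SVP. The barrier of this step is 18.7 kcal/mol in the gas phase, 21.7 kcal/mol in a conductor-like polarizable continuum model of acetonitrile, and the shift is +3.0 kcal/mol. Among the steps counted for the class, 134 in all, a median shift of +2.1 kcal/mol is found, and a span of +0.8 kcal/mol to +3.0 kcal/mol for eight of ten; this step, itself counted, lies at the upper edge of that span. If a further step of this class is in question, the barrier in the conductor-like model of acetonitrile is estimated as the one in the gas phase plus 2.1 kcal/mol; the margin that goes with the estimate is 1.3 kcal/mol, the span's greatest distance from the median; that margin is on the change of medium alone; at 1.3 kcal/mol the margin is over half of the median's 2.1 kcal/mol: the rule says which way the barrier shifts rather than how far. With this step's own numbers the rule reads 18.7 kcal/mol plus 2.1 kcal/mol, or 20.8 kcal/mol, and the calculation in the conductor-like model of acetonitrile has 21.7 kcal/mol; the two lie 0.9 kcal/mol apart, inside the margin; had nothing been added, 3.0 kcal/mol would lie between the two. This step's gas-phase barrier is better taken from ωB97M-V/def2-TZVP, which on the same geometries gives 26.4 kcal/mol.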